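`[CuH:4]<-1<-2(<-[P](C(C)C)(CC[P]2(C(C)C)C(C)C)C(C)C)<-[CH:1](=[CH2:2]1)[C@@H](c1ccc(cc1)-c1ccc(F)cc1)n1cncc1`

Next to Cu4 sit three groups: the hydride H4, the alkene C1-C2 in one side-on hold, and a chelating ligand that reaches the metal through two phosphorus atoms. You asked what this complex does with its alkene, and here is the whole step: `[CuH:4]<-1<-2(<-[P](C(C)C)(CC[P]2(C(C)C)C(C)C)C(C)C)<-[CH:1](=[CH2:2]1)[C@@H](c1ccc(cc1)-c1ccc(F)cc1)n1cncc1>>[Cu:4]<-1([CH2:2][CH2:1][C@H](n2ccnc2)c2ccc(-c3ccc(F)cc3)cc2)<-[P](C(C)C)(CC[P]1(C(C)C)C(C)C)C(C)C`

What happens here is the shift of a hydride from copper to the inner carbon of a bound alkene. The labels tell you who is who: H4 is the traveller, C1 carries the substituent, and C2 is a bare methylene at the end of the alkene. In the drawing C1-H4 forms while Cu4-H4 and Cu4-C1 break. After that, Cu4 is bonded to C2, and C1-C2 is a single bond. The ligands on Cu4 at the start include bis(diisopropylphosphino)ethane, and that chelate stays on copper through to the end of the step. The substituent on C1 is one stereogenic carbon bearing a hydrogen, a five-membered aromatic ring linked through nitrogen, and two joined six-membered aromatic rings ending in fluorine.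

The drawing leaves some questions open. Who chose the carbon that keeps the copper? The direction of addition was set by the drawing and not found by the calculation, and the direction with Cu4 on C1 is not part of this account. Does the rest of the molecule offer a rival site? No other reactive group of the molecule was tried. Which spin state applies? The complex was treated as a singlet throughout. The origin of both geometries and energies is OrbMol v2, which is a neural network potential; it was trained to reproduce ωB97M-V/def2-TZVPD, and geometries and energies carry a correction from a small network, which learned at that level from related steps but from none that leave copper on the end carbon.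

Now take the shape, point by point. Has H4 left copper by the saddle point? Cu4-H4 is 1.59 Å both in the reactant form and at the transition state. Does C1 stay on the metal? Cu4-C1 passes from 2.13 Å in the reactant form to 2.08 Å in the transition state. What happens to the alkene link? C1-C2 moves from 1.37 Å in the reactant form to 1.42 Å at the transition state. Where does the new link to H4 stand? C1-H4 is 1.70 Å at the saddle. And in the product form? No bond lengths are given for the end, as too few were checked.

Last come the energies. Values are gas-phase electronic energy, measured from the starting form. The hydride shift takes a climb of 8.4 kcal/mol to the saddle point. A single starting conformer lies behind the barrier. Where does the step finish? The end lies 18.6 kcal/mol below the start. What do these energies contain? The electronic energies contain no zero-point energy, and a hydrogen moves in this step. And what comes before and after this step? The remaining steps of the cycle were left out.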